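Start with the drawing: `C[Si](C)(C)[C:1]1=[CH:6][CH:8]=[CH:7][S:9][C:2]1(C)C>>C[Si](C)(C)[C:1](=[C:2](C)C)/[CH:6]=[CH:8]\[CH:7]=[S:9]`. On the left the ring has six atoms, one of them sulfur. The saturated ring carbon, C2, carries two methyl groups and is bonded to S9. Right next to it, on C1, sits the trimethylsilyl group. C1 is doubly bonded to C6, C8 is doubly bonded to C7, and C7 is bonded to S9. C6, C8 and C7 each carry one hydrogen. On the right there is no ring. The chain runs from C2, still with its two methyl groups, through C1, which keeps the silyl group, and on through C6 and C8 to C7, with sulfur at the end.

The step drawn here, read from left to right, is a six-electron ring opening of a 2H-thiopyran, in which the bond from sulfur to the saturated ring carbon breaks, to an open-chain thiocarbonyl compound with a cis middle double bond.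

Redraw it with a pencil: S9-C2 breaks, S9-C7 rises to a double bond, C2-C1 rises to a double bond, C6-C8 rises to a double bond, C1-C6 drops to a single bond, and C8-C7 drops to a single bond. That much needs no computer. The price is another matter. How high is the barrier to pulling sulfur off C2? Where does the open chain lie against the ring? And how far does each number differ from one level of theory to another?

The saddle point and the minima on both sides were optimised at B3LYP-D3(BJ)/def2-SVP, and every other level here is a single point on those geometries. Barriers are counted from the reactant at its lowest located minimum; unless something else is named they are given in electronic energy, in the gas phase, at B3LYP-D3(BJ)/def2-SVP. For the geometry's own level, the calculation finds a barrier of 22.5 kcal/mol at B3LYP-D3(BJ)/def2-SVP in the gas phase, in electronic energy, above the reactant at its lowest located minimum. Swapping the basis set alone, the same geometries yield a barrier of 22.6 kcal/mol at B3LYP-D3(BJ)/def2-TZVP//B3LYP-D3(BJ)/def2-SVP in the gas phase, in electronic energy, above the reactant at its lowest located minimum. The next single point to read is a barrier of 21.2 kcal/mol at B3LYP/6-31G(d)//B3LYP-D3(BJ)/def2-SVP in the gas phase, in electronic energy, above the reactant at its lowest located minimum. For a different functional with its own basis set, the figure is a barrier of 27.8 kcal/mol at ωB97X-D/6-311+G(d,p)//B3LYP-D3(BJ)/def2-SVP in the gas phase, in electronic energy, above the reactant at its lowest located minimum.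

Now the product side, the open chain with sulfur at its end. The geometry's own level shows a reaction energy of 16.6 kcal/mol at B3LYP-D3(BJ)/def2-SVP in the gas phase, in electronic energy, between the reactant and the product, each at its lowest located minimum. The basis-set swap brings a reaction energy of 15.4 kcal/mol at B3LYP-D3(BJ)/def2-TZVP//B3LYP-D3(BJ)/def2-SVP in the gas phase, in electronic energy, between the reactant and the product, each at its lowest located minimum. The next single point has a reaction energy of 11.0 kcal/mol at B3LYP/6-31G(d)//B3LYP-D3(BJ)/def2-SVP in the gas phase, in electronic energy, between the reactant and the product, each at its lowest located minimum. With the different functional the figure is a reaction energy of 17.1 kcal/mol at ωB97X-D/6-311+G(d,p)//B3LYP-D3(BJ)/def2-SVP in the gas phase, in electronic energy, between the reactant and the product, each at its lowest located minimum.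

How far apart do the levels stand on the barrier, taken in the same order as before? With B3LYP-D3(BJ)/def2-SVP as the reference, B3LYP-D3(BJ)/def2-TZVP//B3LYP-D3(BJ)/def2-SVP moves the barrier, counted from the reactant at its lowest located minimum, by no more than 0.1 kcal/mol, which counts as about the same, in electronic energy in the gas phase. Next, with B3LYP-D3(BJ)/def2-SVP as the reference, B3LYP/6-31G(d)//B3LYP-D3(BJ)/def2-SVP gives a barrier, counted from the reactant at its lowest located minimum, that is 1.3 kcal/mol lower, in electronic energy in the gas phase. And for the different functional, with B3LYP-D3(BJ)/def2-SVP as the reference, ωB97X-D/6-311+G(d,p)//B3LYP-D3(BJ)/def2-SVP gives a barrier, counted from the reactant at its lowest located minimum, that is 5.3 kcal/mol higher, in electronic energy in the gas phase.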